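`C[CH2:6][N:1]1C[C@H:8]1C`

Start with what sits at the reacting atoms: N1 carries an ethyl group whose methylene carbon is C6, with a methyl group on C6, and C8 carries a methyl group and the hydrogen H8. Written out with its labels, the step is `C[CH2:6][N:1]1C[C@H:8]1C>>C[CH-:6][N+:1]1=[C:8](C)C1.[H][H]`. The steps of one class all share one pattern of changing bonds between the same elements; in this step a hydrogen-hydrogen bond forms, two carbon-hydrogen bonds break and a carbon-nitrogen single bond becomes a double bond; the members are steps that start from one molecule, taken from two public data sets and computed anew. The sorting looks at the changing bonds and at which of them share an atom, at nothing beyond in the molecule; the members hold up to 7 non-hydrogen atoms.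

The reactant is an aziridine: a three-membered ring of one nitrogen and two carbons. N1 is the ring nitrogen, and C8 is the ring carbon that is bonded to N1, to H8, to the methyl group and to the ring methylene. C6 stands outside the ring and holds two hydrogens, one of them H6. C6 and C8 are each one bond from N1, so the two hydrogens that meet start on carbons on either side of the nitrogen. One molecule goes in and two come out. C6-H6 breaks, C8-H8 breaks and H6-H8 forms, which gives the hydrogen molecule `[H][H]`. The other product, `C[CH-:6][N+:1]1=[C:8](C)C1`, is neutral overall and carries two formal charges: N1 bears the positive charge and a double bond in the ring, C6 bears the negative charge and one hydrogen, and C8 bears no hydrogen.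

Gas phase, electronic energies, barriers from the minimum at the reactant end of the path; the geometries come from B3LYP-D3(BJ)/def2-SVP. The barrier of this step: 88.5 kcal/mol at M06-2X/def2-TZVP; 89.1 kcal/mol at ωB97M-V/def2-TZVP; the move, +0.6 kcal/mol. For that change the class's median is +0.1 kcal/mol over 49 steps computed alike; eight of ten lie between -0.5 kcal/mol and +0.5 kcal/mol; this step lies over the upper end of that span. A small median move, +0.1 kcal/mol: the allowance is what to mind; take the barrier at M06-2X/def2-TZVP of a next step computed alike and add the median of its class; the barrier at ωB97M-V/def2-TZVP should lie within 0.6 kcal/mol of that: it held in eight of ten or more of these steps. Taken as it is, this step's barrier at M06-2X/def2-TZVP misses the one at ωB97M-V/def2-TZVP by 0.6 kcal/mol; with the median added the sum reads 88.6 kcal/mol and misses by 0.5 kcal/mol: within the allowance; the allowance is the greater distance from the median to an end of the span, so a step past the end nearer the median may still lie within it. This step is one of the 49 steps counted.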